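The forecaster could see the structures and which bonds change, and it could see no number of the calculation. What lay in front of it was this: `Cl[C:1]#[N+:6][O-:7].O=C1CCC[CH:8]=[C:3]1F>>O=C1CCC[C@H:8]2[O:7][N:6]=[C:1](Cl)[C@@:3]12F`. The step drawn here, read from left to right, is a 1,3-dipolar cycloaddition of a nitrile oxide to an alkene. Partner A is `[O-:7][N+:6]#[C:1]Cl`, which bears C1, N6 and O7, and partner B is `O=C1CCC[CH:8]=[C:3]1F`, which bears C3 and C8. What can anyone read off these drawings? C1 carries the chlorine. C3 carries the fluorine and stands next to the ketone carbon of the six-membered ring, and C8 is the other alkene carbon, with one hydrogen on it. Two bonds must form, C1-C3 and O7-C8, and the product carries a new five-membered ring, fused to the six-membered one at C3 and C8.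

What could be argued from that alone? The forecaster reasoned that the carbonyl would pull density away from C8, and that C8 would be the electrophilic site of the alkene. It mistook C1 for the nucleophilic end of the dipole, which in a nitrile oxide is the oxygen. On that mistaken premise, the forecaster took the pairing of C1 with C3 and of O7 with C8 for the electronically less comfortable one. The forecaster expected this pairing and the fully substituted carbon at C3 to raise the barrier above that of a well-matched addition. The forecaster expected the two forming bonds to be similar in length, with the carbon-carbon bond the shorter of the two. It reasoned that the attack of the oxygen on C8 would narrow the difference between them. The forecaster expected both distances to sit well above their final values, and it concluded that the transition state would be early.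

Each of those claims needs a test. Does a single saddle point carry the whole step, or does the path pause somewhere on the way? The path has a single stage. The calculation finds a single imaginary frequency of 401i cm-1, and of the stretching of the two forming bonds in the imaginary mode, C1-C3 makes up 63%.

How wide are the two gaps at the saddle point? The optimised structure has C1-C3 measuring 2.27 Å at the transition state. The forecast of 2.25 Å for C1-C3 is 0.02 Å shorter than the calculated value and counts as a hit. For the oxygen end, the optimised structure has O7-C8 measuring 2.27 Å. The forecast of 2.32 Å for O7-C8 is 0.05 Å longer than the calculated value and counts as a hit.

A distance means little until it has something to be held against. The yardstick is the closed ring, with C1-C3 measuring 1.51 Å at the product end of the path and O7-C8 measuring 1.46 Å. A second measure is needed as well: how much bond exists at those distances? By bond order is meant the Wiberg bond order in the IAO basis, by charge the IAO charge, at B3LYP-D3(BJ)/def2-SVP. The bond order of C1-C3 at the transition state, 0.24, and that of O7-C8, 0.23, are about the same. What of the other three bonds in play? The calculation has a bond order of 2.05 for C1-N6 at the transition state, a bond order of 1.51 for C3-C8 and a bond order of 1.39 for O7-N6. How far, then, has the ring come? The two forming bonds have made 25% of their change in bond order on average. The blind forecast that the transition state would be early holds: this is an early transition state.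

Which orbital pair lies closer in energy across the two partners? The gap from the HOMO of partner A to the LUMO of partner B at B3LYP-D3(BJ)/def2-SVP, 5.5 eV, is smaller than the gap from the HOMO of partner B to the LUMO of partner A at B3LYP-D3(BJ)/def2-SVP, 6.6 eV. And how much charge has crossed between them by that point? Partner A has taken up 0.03 e of charge at the transition state.

Only the energy remains to be asked about, and a number there means nothing until its terms are fixed. What follows is electronic energy at ωB97M-V/def2-TZVP on geometries from B3LYP-D3(BJ)/def2-SVP in the gas phase wherever nothing else is named, with each barrier counted from the complex of the two partners. Who pays for reaching the saddle point? The electronic distortion energy of partner B at B3LYP-D3(BJ)/def2-SVP in the gas phase, 4.4 kcal/mol, is smaller than that of partner A, 16.4 kcal/mol. The full balance of that cost has three terms, and it has its own zero. The 16.4 kcal/mol of electronic energy to distort partner A, the 4.4 kcal/mol of electronic energy to distort partner B and the electronic interaction energy of -16.5 kcal/mol between them add up to the barrier of 4.3 kcal/mol in electronic energy above the separated molecules at B3LYP-D3(BJ)/def2-SVP in the gas phase. How much energy does the closed ring release in the end? Next comes a reaction energy of -48.4 kcal/mol in electronic energy between the minima at the two ends of the path at ωB97M-V/def2-TZVP//B3LYP-D3(BJ)/def2-SVP in the gas phase. That leaves the height of the pass itself, the question that all the others have been circling. The calculation arrives at a 15.3 kcal/mol barrier in electronic energy above the complex of the two partners at ωB97M-V/def2-TZVP//B3LYP-D3(BJ)/def2-SVP in the gas phase. The blind forecast of 17.0 kcal/mol for the barrier in electronic energy above the complex of the two partners at ωB97M-V/def2-TZVP//B3LYP-D3(BJ)/def2-SVP in the gas phase lies 1.7 kcal/mol over the calculated value and counts as a hit.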